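Take `C[C@@H:3]1[O:7][C:4](=O)[C@@H:8]1N>>C/[CH:3]=[CH:8]\N.O=[C:4]=[O:7]`: the bonds to change are C8-C4, C3-O7, C3-C8 and C4-O7. Sorted by what happens to the bonds, this step stands with steps that start from one molecule, from two public data sets, recomputed alike, in which likewise a carbon-carbon bond breaks, a carbon-oxygen bond breaks, a carbon-carbon single bond becomes a double bond and a carbon-oxygen single bond becomes a double bond. Membership goes by the changing bonds and by which of them share an atom, not by what else the molecule bears; the largest member has 9 non-hydrogen atoms. The starting material is a beta-lactone, a ring of four atoms closed by C3, O7, C4 and C8, with two drawn stereocentres, at C3 and C8. C3 bears a methyl group and a hydrogen and is joined to the ring oxygen O7. C8 bears an amino group and a hydrogen and is joined to the carbonyl carbon C4. C4 is the carbon of the ester group: it carries the carbonyl oxygen outside the ring and is bonded to O7. O7 bears nothing beyond its two ring bonds. The bonds C8-C4 and C3-O7 lie opposite each other in the ring, and both break. C3-C8 rises to a double bond, and C4-O7 rises to a double bond. Out come two molecules: carbon dioxide, holding C4, O7 and the carbonyl oxygen, and an enamine whose new double bond joins C3 and C8, each now bearing one hydrogen, with the methyl group on C3 and the amino group on C8 drawn on the same side. At the saddle point the reacting atoms form a ring of four atoms. Both barriers are electronic energies in the gas phase, counted from the minimum at the reactant end of the path, on geometries from B3LYP-D3(BJ)/def2-SVP. This step's barrier reads 35.4 kcal/mol at B3LYP/def2-SVP and 34.7 kcal/mol at B3LYP-D3(BJ)/def2-SVP, a move by -0.7 kcal/mol. Of its class 99 steps are computed alike: for them that move has a median of -0.5 kcal/mol, and eight of ten lie between -0.8 kcal/mol and -0.2 kcal/mol: this step lies inside that span. What to allow for on a next step of this class computed alike: 0.3 kcal/mol around the barrier at B3LYP/def2-SVP with the class's median added, as in eight of ten or more of these steps. Left as it stands, this step's 35.4 kcal/mol at B3LYP/def2-SVP lies 0.7 kcal/mol from its barrier at B3LYP-D3(BJ)/def2-SVP; adding the median gives 34.9 kcal/mol and leaves 0.2 kcal/mol: within the allowance. This step is itself among the 99 steps counted.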